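Start with the neighbours of the moving part in this molecule: a chlorophenyl ring and, on the adjoining five-membered ring, a nitrogen carrying a carbon with two methyls and a hydroxymethyl arm.

`[c:7]1([cH:4]ccc[c:2]1[Cl:1])-[c:5]1[n:9](C(C)([CH3:8])CO)c2c(c(N3CCN(CC3)C)nc(n2)C)[n:6]1`

The moving part is the bond C7-C5, which joins the chlorophenyl ring to the five-membered ring. No bond forms or breaks, and start and end are drawn alike. What happens here is the passage of two joined aromatic rings through a common plane. Of the four atoms beside the axis, C4 bears a hydrogen, C2 bears a chlorine, N6 is bare and N9 bears a branched alkyl carbon. The neural network potential OrbMol v2 gave both energies and geometries.

The forecaster began from the carbon on N9, with its two methyls and hydroxymethyl arm, and judged it about as bulky as a neighbour gets. It reasoned that even the hydrogen H4 on C4 could not sit near that group, and that with the chlorine on C2 as well the rings had to start almost perpendicular, stopping a little short as the chlorine leaned toward N6 and some weak conjugation survived. In the flat form it saw C4 and H4 driven into methyl hydrogens such as H8, and it took that as the main cost. It counted the chlorine on C2 pressing against the lone pair of N6 as a second, milder cost. For relief it looked to the bulky group splaying toward the six-membered ring, to the C7-C5 bond bending in the plane to carry the chlorine past N6, to a slight pucker of the rings, and to a small return from regained conjugation. It supposed that the hydroxymethyl arm kept a hydrogen bond to the ring nitrogen and stayed out of the way. Altogether it foresaw a substantial barrier, though not a runaway one.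

Now for what the calculation found, beginning with the shape at the top of the pass. At the transition state C2 faces N6 and C4 faces N9. The dihedral angle C2-C7-C5-N9 measures -175° at the saddle. The twist of one ring against the other reads 3° in the transition state, against about 85° in the first minimum and about 85° in the second minimum. On the twist at the start the forecaster named 76°, which is about 9° too narrow. The potential was built to copy ωB97M-V/def2-TZVPD. At the saddle point, where C2 meets N6, Cl1···N6 is down to 2.81 Å. On the edge where C4 faces N9, the closest contact at the saddle point is H4···H8 at 1.99 Å. Look next at the bond under rotation and its surroundings. At the saddle point C7-C5 measures 1.50 Å; it is 1.48 Å in the first minimum and 1.48 Å in the second minimum. The angle C7-C5-N9 reads 130° at the saddle point, against 126° in the first minimum and 127° in the second minimum.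

The cost comes after the geometry. Counting starts at the starting form, in gas-phase electronic energy, unless noted. The passage takes a climb of 16.3 kcal/mol in electronic energy to the saddle point and a free energy barrier of 18.1 kcal/mol at 298 K (Grimme's treatment of low modes). The barrier belongs to one initial conformer. On the barrier in electronic energy the forecaster gave 14.0 kcal/mol, which is 2.3 kcal/mol too low. End minus start comes to 0.6 kcal/mol in electronic energy, and the two count as level. The free energy of the step at 298 K comes to 0.6 kcal/mol. Only this passage was computed, not the one that brings C2 past N9.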